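`c1ccc([CH:4]=[N+:1]=[N-:9])cc1.C[C:3]#[CH:2]`

Five atoms make up the ring in which the bonds change: C4, N1 and N9 on one side, C3 and C2 on the other. The reaction as drawn is `c1ccc([CH:4]=[N+:1]=[N-:9])cc1.C[C:3]#[CH:2]>>C[C:3]1=[CH:2][N:9]=[N:1][C@@H:4]1c1ccccc1`. As drawn, from left to right, this step is a 1,3-dipolar cycloaddition of a diazo compound to an alkyne.

In the diazo compound, C4 carries a phenyl ring and one hydrogen and is joined to N1 by a double bond. N1 carries the formal positive charge and is joined in turn to the terminal atom N9, which carries the formal negative charge. In the alkyne, C2 is the carbon with the hydrogen, C3 is the carbon with the methyl group, and a triple bond links the two.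

Two bonds form: C4-C3 and N9-C2. The drawn product is `C[C:3]1=[CH:2][N:9]=[N:1][C@@H:4]1c1ccccc1`, and its ring can be read off atom by atom: C4, C3, C2, N9, N1 and back to C4. C3 keeps its methyl group, and C4 keeps its phenyl ring and its hydrogen. C4-N1 drops to a single bond. C3-C2 drops from a triple bond to a double bond. N9-N1 is drawn double on both sides of the arrow.

Following these atoms along the path calls for a common measure of energy and of bond strength. Energies are given in electronic energy at B3LYP-D3(BJ)/def2-SVP in the gas phase and a barrier is counted from the complex of the two partners, unless something else is named. The bond orders are of Wiberg's kind, in the IAO basis.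

Where does the transition state lie? The transition state is reached at 33% of the stretch of the path in which the bonds change.

What energy belongs to that place, and what distances and bond orders do C4-C3 and N9-C2 have there? At 33% of the stretch of the path in which the bonds change, the electronic energy at B3LYP-D3(BJ)/def2-SVP in the gas phase is 20.4 kcal/mol above the complex of the two partners, with C4-C3 at 2.28 Å (bond order 0.29), N9-C2 at 2.23 Å (0.30).

How high is the barrier? The climb comes out as a barrier of 20.4 kcal/mol at B3LYP-D3(BJ)/def2-SVP in the gas phase, in electronic energy, above the complex of the two partners, and beside it stands a barrier of 22.7 kcal/mol at ωB97M-V/def2-TZVP//B3LYP-D3(BJ)/def2-SVP in the gas phase, in electronic energy, above the complex of the two partners.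

Does this transition state count as early or as late? At the transition state the two forming bonds stand, on average, at 28% of their change in bond order; under 40% counts as early and over 60% as late, so it is early; the per cent of the stretch measures something else, the place on the way.

The path has a single stage.

What becomes of C4-C3 and N9-C2 beyond the transition state, and what energy goes with them? At 77% of the stretch of the path in which the bonds change, the electronic energy at B3LYP-D3(BJ)/def2-SVP in the gas phase is 12.7 kcal/mol below the complex of the two partners, with C4-C3 at 1.75 Å (bond order 0.85), N9-C2 at 1.79 Å (0.83). The point at 77% of that stretch is not the path's end: its energy stands 30.0 kcal/mol above the minimum at the product end of the path. The calculation finds a reaction energy of -42.7 kcal/mol at B3LYP-D3(BJ)/def2-SVP in the gas phase, in electronic energy, between the minima at the two ends of the path.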